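`[CH2:1]=[S+:2][O-:4].C/[CH:8]=[CH:7]\C(F)(F)F>>C[C@H:8]1[O:4][S:2][CH2:1][C@H:7]1C(F)(F)F`

`[CH2:1]=[S+:2][O-:4].C/[CH:8]=[CH:7]\c1cccc(C#N)c1>>C[C@@H:8]1[O:4][S:2][CH2:1][C@@H:7]1c1cccc(C#N)c1`

The two reactions drawn here belong to one class: read from left to right, each is a 1,3-dipolar cycloaddition of a sulfine (a thiocarbonyl oxide) to an alkene.

Same in both reactions: the sulfine, with C1 double-bonded to S2, S2 singly bonded to O4, a formal plus on S2 and a formal minus on O4. Same too: the alkene's double bond C7-C8, with a methyl group on C8 and the varied group on C7, the two drawn cis. Bond changes, told once for both: C1-C7 forms and O4-C8 forms, so the sulfine's two ends, C1 and O4, close onto the two alkene carbons. No bond is drawn as breaking. C1-S2 drops to a single bond, and C7-C8 drops to a single bond. What differs is the group on C7. The trifluoromethyl member has a trifluoromethyl group there, one carbon carrying three fluorines; the 3-cyanophenyl member has a benzene ring bonded through one ring carbon, with a cyano group at the meta position. Either way the group sits directly on C7, an atom of the new bond C1-C7; the cyano group itself stands out on the ring, away from the reacting atoms. Products: in each member a saturated five-membered ring of C1, S2, O4, C8 and C7, with S2 still bonded to O4, no formal charges left, and C7 and C8 drawn as stereocentres.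

Two barriers that lie 1.0 kcal/mol or less apart count as too close to call; all barriers here are electronic energies in the gas phase; each structure is the one optimised at B3LYP-D3(BJ)/def2-SVP, whatever the level of its energy; for either member a barrier is the height above the separated molecules.

At B3LYP-D3(BJ)/def2-SVP, the trifluoromethyl member has a barrier of 6.5 kcal/mol and the 3-cyanophenyl member one of 8.5 kcal/mol; the trifluoromethyl member's is the lower by 2.0 kcal/mol.

For the trifluoromethyl member the barrier at ωB97M-V/def2-TZVP is 17.8 kcal/mol, for the 3-cyanophenyl member it is 19.7 kcal/mol: the two lie 1.9 kcal/mol apart, and the trifluoromethyl member has the lower barrier.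

Between B3LYP-D3(BJ)/def2-SVP and ωB97M-V/def2-TZVP the two barriers move by +11.3 kcal/mol (the trifluoromethyl member) and +11.2 kcal/mol (the 3-cyanophenyl member); taken as the 3-cyanophenyl member's barrier less the trifluoromethyl member's, the gap is +2.0 kcal/mol at B3LYP-D3(BJ)/def2-SVP and +1.9 kcal/mol at ωB97M-V/def2-TZVP, a move of 0.1 kcal/mol.

With 436 pairs of 356 reactions of this class counted, the sizes of the moves have these medians: 11.6 kcal/mol for a barrier, 0.7 kcal/mol for a gap; for eight of ten gaps the move is 1.1 kcal/mol or less; 297 of the pairs have a gap that is called at B3LYP-D3(BJ)/def2-SVP: at ωB97M-V/def2-TZVP the order is kept in 249 of these, turned round in none and too close to call in 48; this pair is among those counted.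

Where a further pair of the class comes in, what the gap is at B3LYP-D3(BJ)/def2-SVP serves as the estimate at ωB97M-V/def2-TZVP, and eight of ten stay within 1.1 kcal/mol of that; the barriers themselves move at least twice as far: 11.6 kcal/mol in the median against 0.7 kcal/mol; these numbers leave aside how near either level comes to the truth.

For this pair the gap's move is 0.1 kcal/mol: within the 1.1 kcal/mol that covers eight cases of ten; the order of the two holds, with the trifluoromethyl member the lower at B3LYP-D3(BJ)/def2-SVP as at ωB97M-V/def2-TZVP.

How often such an estimate holds was counted on some computed cases of the class; for further cases it may hold less often.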